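`CC(C)C[C:4](=[O:6])[CH:9]=[C:1]=[O:3].[CH:8]#[CH:7]>>CC(C)C[c:4]1[o:6][cH:8][cH:7][c:1](=[O:3])[cH:9]1`

`CC(=O)OC[C:4](=[O:6])[CH:9]=[C:1]=[O:3].[CH:8]#[CH:7]>>CC(=O)OC[c:4]1[o:6][cH:8][cH:7][c:1](=[O:3])[cH:9]1`

The two reactions drawn here belong to one class: read from left to right, each is a [4+2] cycloaddition of an alpha-oxoketene with an alkyne to a 4H-pyran-4-one.

The single change between the two structures is the group on C4: the isobutyl member carries an isobutyl group there, the acetoxymethyl member an acetoxymethyl group. Each group reaches C4 through a methylene carbon. Past that carbon, the isobutyl member branches into two methyl groups, and the acetoxymethyl member continues through an oxygen into an acetate ester. The rest of each alpha-oxoketene is identical: C4 is a ketone carbon, double-bonded to O6 and joined to C9; C9 bears one hydrogen and is double-bonded to the ketene carbon C1, which is double-bonded to O3. The partner in both reactions is acetylene, with C7 and C8 joined by a triple bond. Two bonds form: O6-C8 and C1-C7. No bond breaks outright. O6-C4 drops to a single bond, C9-C1 drops to a single bond, C8-C7 drops to a double bond, and C4-C9 rises to a double bond. C4 takes on no new partner; the changed group sits on it, directly next to O6, an atom that does get a new bond. Each product is a pyranone: a six-membered ring with one ring oxygen and a ketone across from it, the varied group staying on the ring carbon beside that oxygen.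

No structure is optimised anew for the other kind of energy: geometries and harmonic frequencies are those of B3LYP-D3(BJ)/def2-SVP; no lower barrier is named where the two lie within 1.0 kcal/mol; the level and the medium stay the same throughout: B3LYP-D3(BJ)/def2-SVP, in the gas phase; either member's barrier starts from the separated molecules; for the free energies every molecule counts as an ideal gas at 1 atm and 298.15 K; the free energy, unlike the electronic energy, counts that two separate molecules give up free motion to reach one saddle point.

For the isobutyl member the barrier in electronic energy is 14.4 kcal/mol, for the acetoxymethyl member it is 15.9 kcal/mol; the isobutyl member's is the lower by 1.5 kcal/mol.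

In free energy one finds a barrier of 26.1 kcal/mol for the isobutyl member and of 26.8 kcal/mol for the acetoxymethyl member: 0.7 kcal/mol apart, and so too close to call.

The isobutyl member's barrier moves by +11.7 kcal/mol from electronic energy to free energy, the acetoxymethyl member's by +10.9 kcal/mol; taken as the acetoxymethyl member's barrier less the isobutyl member's, the gap is +1.5 kcal/mol in electronic energy and +0.7 kcal/mol in free energy, a move of 0.8 kcal/mol.

Across 301 counted pairs of 218 reactions in this class, barriers move by 12.7 kcal/mol in the median, gaps by 0.5 kcal/mol, each taken without its sign; in eight of ten pairs the gap moves by 0.8 kcal/mol at most; among the 196 pairs with a called gap in electronic energy the order is the same in free energy for 170, the other way round for none and too close to call for 26; the count takes in this pair too.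

Turning to a further pair of the class, what the gap is in electronic energy serves as the estimate in free energy, and eight of ten stay within 0.8 kcal/mol of that; a single barrier is another matter: its median move, 12.7 kcal/mol, is at least twice the gap's, 0.5 kcal/mol; none of these numbers says how accurate the harmonic treatment is.

This pair's gap moves by 0.8 kcal/mol, within the allowance of 0.8 kcal/mol; the isobutyl member has the lower barrier in electronic energy; in free energy the two are too close to call.

How often such an estimate holds was counted on some computed cases of the class; for further cases it may hold less often.

Outside that comparison, on the same geometries, the more reliable ωB97M-V/def2-TZVP gives electronic barriers of 22.1 kcal/mol for the isobutyl member and 22.5 kcal/mol for the acetoxymethyl member. By those values the two barriers are too close to rank.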